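Notes on this one, starting at the reactant end of the path, with the two molecules as drawn and every bond in its drawn place. The reaction: `C/[N+:6]([O-:3])=[CH:1]/C#N.C[C:4](C)=[S:8]>>C[N:6]1[O:3][C:4](C)(C)[S:8][C@H:1]1C#N`.

As drawn, from left to right, this step is a 1,3-dipolar cycloaddition of a nitrone to a thiocarbonyl group.

In the first reactant, `C/[N+:6]([O-:3])=[CH:1]/C#N`, N6 carries a methyl group and a formal plus charge. It has a double bond to C1 and a single bond to O3, and O3 holds the formal minus charge. C1 carries the cyano group and one hydrogen. In the second reactant, `C[C:4](C)=[S:8]`, C4 carries two methyl groups and is double-bonded to S8.

The product, `C[N:6]1[O:3][C:4](C)(C)[S:8][C@H:1]1C#N`, is a five-membered ring. Walking round it: N6, O3, C4, S8, C1, and back to N6. The formal charges are gone. C1 now has four partners: S8, N6, the cyano group and its hydrogen. C4 also has four: O3, S8 and the two methyl groups.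

Two bonds form, C1-S8 and O3-C4. Mind the pairing: the oxygen ends up on the carbon with the two methyl groups, and the sulfur on the carbon with the cyano group. C1-N6 drops to a single bond, and S8-C4 drops to a single bond.

Now to the path. What follows is electronic energy at B3LYP-D3(BJ)/def2-SVP in the gas phase wherever nothing else is named, with each barrier counted from the complex of the two partners. Also, the bond orders are of Wiberg's kind, in the IAO basis.

The atoms to watch are C1 with S8, and O3 with C4. 24% into the stretch of the path in which the bonds change, the electronic energy at B3LYP-D3(BJ)/def2-SVP in the gas phase stands at 4.5 kcal/mol above the complex of the two partners; C1-S8 is 2.79 Å long (bond order 0.10), O3-C4 is 2.35 Å long (0.13).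

Where does the transition state lie? The transition state comes at 51% of the stretch of the path in which the bonds change.

What do C1-S8 and O3-C4 look like at that spot? 51% into the stretch of the path in which the bonds change, the electronic energy at B3LYP-D3(BJ)/def2-SVP in the gas phase stands at 7.5 kcal/mol above the complex of the two partners; C1-S8 is 2.52 Å long (bond order 0.31), O3-C4 is 2.01 Å long (0.38).

How far have the bond changes come at the transition state? Judged by how far the bond changes have come at the transition state, 37% on average (under 40% early, over 60% late), the transition state is early; the per cent of the stretch says where it lies on the way, which is another measure.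

How high is the barrier? The climb comes out as a barrier in electronic energy above the complex of the two partners at B3LYP-D3(BJ)/def2-SVP in the gas phase that comes to 7.5 kcal/mol. Beside it stands a barrier in electronic energy above the complex of the two partners at ωB97M-V/def2-TZVP//B3LYP-D3(BJ)/def2-SVP in the gas phase that comes to 9.5 kcal/mol.

The path has a single stage.

On the other side of the barrier, C1-S8 and O3-C4 are the bonds to look at again. 99% into the stretch of the path in which the bonds change, the electronic energy at B3LYP-D3(BJ)/def2-SVP in the gas phase stands at 9.5 kcal/mol below the complex of the two partners; C1-S8 is 1.99 Å long (bond order 0.84), O3-C4 is 1.49 Å long (0.88).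

The point at 99% of that stretch is not the path's end: its energy stands 2.5 kcal/mol above the minimum at the product end of the path. The calculation gives a reaction energy in electronic energy between the minima at the two ends of the path at B3LYP-D3(BJ)/def2-SVP in the gas phase that comes to -12.0 kcal/mol.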